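What does the transition state of `c1cc2c(cc1)cc(C(=O)N1CCN(c3ncc[c:4]c3N(C[CH:7]=[CH2:8])C(C)=O)CC1)[nH]2>>C1N(CCN(C1)C(=O)c1cc2ccccc2[nH]1)c1ncc[c:4]2[C@@H:7](CN(C(=O)C)c12)[CH2:8]` look like, and how high is its barrier? The reacting carbon C4 belongs to a pyridine ring and bears the unpaired electron. Its ring neighbour carries a nitrogen with an acetyl group and the allyl group, whose inner alkene carbon is C7 and whose methylene end is C8. The next ring carbon holds a piperazine through nitrogen, and the far nitrogen of that piperazine bears an indole carbonyl group. C7-C4 forms, and C8-C7 becomes single, which leaves the unpaired electron on C8.

The step is an attack of an aryl radical on an allyl group that closes a five-membered ring.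

The forecaster judged the radical at C4 highly reactive. The forecaster reasoned that a weak pi bond and an unstable aryl radical should give way to a strong sigma bond and a more stable alkyl radical. It reasoned that the transition state should therefore be early, with a long forming bond. The short tether was thought to compress that bond slightly, and the forecaster expected some cost from twisting the allyl group toward C4. The forecaster reasoned that aryl radicals should add easily to simple alkenes and that this cyclization should be fast.

The optimised saddle point has C7-C4 at 2.26 Å in the transition state. The guess of 2.30 Å for C7-C4 came out 0.04 Å too long. For the alkene bond, the calculation sets C8-C7 at 1.33 Å at the start of the path beside C8-C7 at 1.35 Å in the transition structure. The product side shows C7-C4 of length 1.53 Å in the path's last minimum and C8-C7 at 1.48 Å at the path's product end.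

For the energies, the scale is gas-phase electronic energy, from the path's first minimum. The source of energies and geometries is OrbMol v2 (a neural network potential). The step carries a 4.8 kcal/mol barrier. On the height of the climb, the blind guess of 5.5 kcal/mol for the barrier turned out 0.7 kcal/mol too high. For the overall balance, the calculation shows a reaction energy of -30.3 kcal/mol from start to end of the path. The path was traced from a single initial conformer. The potential approximates ωB97M-V/def2-TZVPD.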